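Start from what the drawing carries: `CCOC(=O)[C:1]1=[C:9](C)[CH2:4][S@@:6](=O)[O:8][CH2:2]1>>CCOC(=O)[C:1]([C:9](C)=[CH2:4])=[CH2:2].O=[S:6]=[O:8]`. The ring has six atoms: C1, C9, C4, S6, O8 and C2 in turn. C1 bears the ethyl ester group, and its neighbour C9 bears a methyl group; the two share the ring's carbon-carbon double bond. C4 and C2 are both methylene carbons, C4 joined to sulfur and C2 to oxygen. S6 carries a further oxygen outside the ring.

What has to change? C4-S6 breaks and C2-O8 breaks, and the ring opens into two molecules. C4-C9 rises to a double bond, C1-C2 rises to a double bond, and C9-C1 drops to a single bond. O8-S6 gains double-bond character.

As drawn, from left to right, this step is a retro-hetero-Diels-Alder loss of sulfur dioxide from a sultine to a diene.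

A sceptic wants three things settled before accepting any figure. How high does the saddle point stand above the sultine? What separates the two sides once the diene and sulfur dioxide have parted? And how much of either number belongs to the level chosen?

Where do the structures come from? The saddle point and the minima on both sides were optimised at B3LYP-D3(BJ)/def2-SVP, and at that saddle point the reacting atoms form a ring of six atoms, exo in shape. Each other level here is a single point on those structures.

The setting, unless another is named: electronic energy, B3LYP-D3(BJ)/def2-SVP, the gas phase, with a barrier measured from the reactant at its lowest located minimum.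

The height of the saddle point comes first: the calculation finds a barrier that comes to 20.8 kcal/mol above the reactant at its lowest located minimum, in electronic energy at B3LYP-D3(BJ)/def2-SVP in the gas phase. For the whole step there is a reaction energy that comes to 18.9 kcal/mol between the separate, relaxed molecules of the two sides, in electronic energy at B3LYP-D3(BJ)/def2-SVP in the gas phase.

Do these figures belong to the molecule or to the level? Take M06-2X/6-311+G(d,p) next. Its single point brings a barrier that comes to 28.3 kcal/mol above the reactant at its lowest located minimum, in electronic energy at M06-2X/6-311+G(d,p)//B3LYP-D3(BJ)/def2-SVP in the gas phase. For the step as a whole it brings a reaction energy that comes to 21.0 kcal/mol between the separate, relaxed molecules of the two sides, in electronic energy at M06-2X/6-311+G(d,p)//B3LYP-D3(BJ)/def2-SVP in the gas phase. How large is the shift at the saddle point? Set against B3LYP-D3(BJ)/def2-SVP, M06-2X/6-311+G(d,p)//B3LYP-D3(BJ)/def2-SVP raises the barrier, counted from the reactant at its lowest located minimum, by 7.5 kcal/mol; both barriers are in electronic energy in the gas phase.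

What does a third level report? With PBE0-D3(BJ)/def2-TZVP the saddle point comes out with a barrier that comes to 22.8 kcal/mol above the reactant at its lowest located minimum, in electronic energy at PBE0-D3(BJ)/def2-TZVP//B3LYP-D3(BJ)/def2-SVP in the gas phase. The two sides stand at a reaction energy that comes to 17.1 kcal/mol between the separate, relaxed molecules of the two sides, in electronic energy at PBE0-D3(BJ)/def2-TZVP//B3LYP-D3(BJ)/def2-SVP in the gas phase. And the shift here? Set against B3LYP-D3(BJ)/def2-SVP, PBE0-D3(BJ)/def2-TZVP//B3LYP-D3(BJ)/def2-SVP raises the barrier, counted from the reactant at its lowest located minimum, by 2.0 kcal/mol; both barriers are in electronic energy in the gas phase. Outside that comparison, ωB97M-V/def2-TZVP, which benchmarks usually find more accurate, gives this step a barrier of 25.5 kcal/mol and a reaction energy of +12.1 kcal/mol on the same geometries.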